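How high is the barrier for turning the rings of this molecule past each other? Let us begin at the drawing.

`[F:5][c:8]1[c:7](-[c:10]2[c:9](ccc[cH:2]2)[C:6](OC)=O)[cH:4]cc(N2C[C@@H](OC2=O)CO)c1`

The moving part is C10-C7, the bond joining a benzene ring that carries a methyl ester to a benzene ring that carries fluorine and an oxazolidinone with a hydroxymethyl arm. The motion is a rotation around the bond that joins two aromatic rings, by way of the flat form. Around C10-C7, C9 bears an acyl carbon, C2 bears a hydrogen, C8 bears a fluorine and C4 bears a hydrogen. Both energies and geometries were computed with the neural network potential OrbMol v2. In the flat form C9 lines up with C4, and C2 with C8.

The forecaster, seeing only this drawing, judged the oxazolidinone and its hydroxymethyl arm too far from the axis to matter much, apart from small electronic effects. At the start, the forecaster reasoned, the ester and the fluorine crowded the axis, and conjugation across the bond could not hold the rings flat, leaving them more twisted than in plain biphenyl, with the ester rotated to sit roughly face-on to the other ring. The forecaster took the drawn passage as the easier route, with the ester sliding past the hydrogen on C4 and the fluorine passing the hydrogen on C2, while the harder meeting of ester and fluorine was avoided. The contact between ester and hydrogen looked like the main cost, though the forecaster saw relief in the ester turning almost perpendicular to its ring and in the central bond bending and splaying. The contact between hydrogen and fluorine counted as a small addition on top of the basic repulsion between ring hydrogens. Summing a passage with a single ortho carbonyl and the fluorine increment gave the forecaster a figure for the barrier.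

Now the calculation, taken point by point. In the form it leaves the angle between the two ring planes is about 55°, at the saddle point 3°, in the form it reaches about 60°. The guess for the twist at the start, 57°, lay about 2° too wide. C6-C9 turns as well on the way. On the edge where C9 faces C4, the closest contact at the saddle point is C6···H4 at 2.11 Å. On the edge where C2 faces C8, the closest contact at the transition state is H2···F5 at 1.97 Å. In the form it leaves C10-C7 is 1.48 Å, at the transition state 1.50 Å, in the form it reaches 1.49 Å. At the saddle point the angle C9-C10-C7 comes to 124°; it is 122° in the form it leaves and 123° in the form it reaches.

The scale is gas-phase electronic energy, from the first minimum, if nothing else is said. The passage costs a 10.7 kcal/mol barrier in electronic energy. The barrier rests on a single initial conformer. For the barrier in electronic energy the forecast stood at 9.0 kcal/mol, 1.7 kcal/mol too low. The potential approximates ωB97M-V in def2-TZVPD. The calculation adds 11.7 kcal/mol as the free energy of activation at 298 K (low modes treated after Grimme). The end minus the start comes to 0.8 kcal/mol in electronic energy, and the two count as level, and the free energy of the step at 298 K comes to 0.8 kcal/mol. The passage with C9 facing C8 was not computed.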